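`CC1(C)C[C:4](=[O:5])C[C@@]2(C)[C@H](c3ccoc3)C(=O)[C@H]3O[C@@]312.[MnH:8]<-1<-2(<-[NH:1](CC[P:3]2(C)C)CC[P:7]1(C)C)(<-[C-]#[O+])<-[C-]#[O+]`

We begin at the manganese, Mn8, where H8 sits as a hydride and the amine nitrogen N1 carries H1. Here is the whole step on our board:

`CC1(C)C[C:4](=[O:5])C[C@@]2(C)[C@H](c3ccoc3)C(=O)[C@H]3O[C@@]312.[MnH:8]<-1<-2(<-[NH:1](CC[P:3]2(C)C)CC[P:7]1(C)C)(<-[C-]#[O+])<-[C-]#[O+]>>CC1(C)C[C@H:4]([O-:5])C[C@@]2(C)[C@H](c3ccoc3)C(=O)[C@H]3O[C@@]312.[Mn+:8]<-1<-2(<-[C-]#[O+])(<-[NH:1](CC[P:7]2(C)C)CC[P:3]1(C)C)<-[C-]#[O+]`

In the starting complex Mn8 carries two carbon monoxide ligands and an amine pincer with two dimethylphosphino arms. Its partner is a ring ketone, C4-O5, and that ring system also carries a furan, an epoxide, a second ketone and a gem-dimethyl group. Both geometries and energies were produced by OrbMol v2, a neural network potential. The two drawn molecules make up a single complex at the start. By the drawing, C4-H8 forms, and Mn8-H8 breaks. The step is the shift of a hydride from a pincer complex of manganese to a carbonyl group, as far as the ion pair. Now we put a forecast on the board beside the step.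

The forecaster saw the drawing, the kind of step, the method and a note on the starting form, but no number. The forecaster judged the metal a strong hydride donor, reasoning that the amine and the electron-rich phosphino arms kept H8 hydridic against the pull of the carbon monoxide ligands, and that a π-accepting ligand across from H8 loosened Mn8-H8. It expected an outer-sphere transfer of bifunctional geometry, in which H1 stayed on N1 and steadied the developing alkoxide through a strong hydrogen bond. It judged C4 a plain, unconjugated ring ketone of moderate electrophilicity, reasoned that the gem-dimethyl group and angular methyl hindered one face, and allowed the epoxide and second ketone only slight help. It reasoned that charge separation in the gas phase was costly, and it therefore expected a fairly late saddle point. It expected Coulomb attraction and the hydrogen bond to recover much of that cost in the product, while the vacant site and the lost metal-hydride bond left the reaction mildly uphill, provided O5 did not collapse onto Mn8. It pictured C4-H8 still well above its final length at the transition state, and Mn8-H8 stretched from its starting length.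

Now we turn to the calculation and take the energies in order. The complex was treated as a singlet throughout. OrbMol v2 was fitted to ωB97M-V/def2-TZVPD, and a small network trained at this level on like steps corrected its electronic energies. Zero-point energy is not part of the electronic energies, while a hydrogen moves in this step. The scale is gas-phase electronic energy, from the starting form. The computation shows a climb of 8.8 kcal/mol to the saddle point. A single conformer and arrangement of the partners was followed, and a lower one is not ruled out. The forecast of 16.0 kcal/mol for the barrier came out 7.2 kcal/mol too high. The end lies 3.9 kcal/mol above the start. The guess of 6.0 kcal/mol for end minus start proved 2.1 kcal/mol too high.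

What does the moving hydrogen look like on its way across? C4-H8 is 1.67 Å at the top. The forecast of 1.60 Å for C4-H8 at the saddle point proved 0.07 Å too short. Mn8-H8 is 1.73 Å at the top. For Mn8-H8 at the saddle point the forecast stood at 1.75 Å, 0.02 Å too long. The angle Mn8-H8-C4 measures 153° at the top. We then look along the carbonyl and the amine. At the top O5···H1 is 1.75 Å, and N1-H1 is 1.03 Å at the top. O5-C4 is 1.25 Å at the top. Around the metal we write down the pincer contacts. Mn8-N1 is 2.14 Å at the top. Mn8-P7 is 2.25 Å at the top, and at the top Mn8-P3 measures 2.24 Å. We finish by reading the last structure on the board. The step ends at an ion pair, in which O5 is held by H1 on N1. The drawing leaves it out, but at the end H8 is still held by Mn8 as well. No bond lengths are given for the start and the end, as too few were checked.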